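The bonds to be made and broken can be read from the step as drawn, `COC(=O)[CH:5]=[N+:8]=[N-:7].Brc1ccc(C[C:2]#[CH:4])cc1>>COC(=O)[C@@H:5]1[N:8]=[N:7][C:2](Cc2ccc(Br)cc2)=[CH:4]1`. C5-C4 and N7-C2 are the two new bonds, and every atom of both molecules stands in the product. C5 carries the ester group and one hydrogen, and it is joined to N8, the middle nitrogen, with N7 at the end of the chain. In the alkyne, C4 is the terminal carbon with its hydrogen, and C2 carries the methylene group that leads to the bromophenyl ring. C5-C4 closes between the ester-bearing carbon and the terminal alkyne carbon. N7-C2 closes between the end nitrogen and the substituted alkyne carbon. C5-N8 drops to a single bond, and C4-C2, triple in the alkyne, stands as a double bond in the product. The product holds a ring of five atoms: C5, N8, N7, C2 and C4. As drawn, from left to right, this step is a 1,3-dipolar cycloaddition of a diazo compound to an alkyne.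

The structures say which atoms must meet, and they give no energy. How high is the barrier to this step, and how far does that number differ from one level to another? The saddle point and the minima on both sides were optimised at B3LYP-D3(BJ)/def2-SVP in the gas phase, and every other level here is a single point on those geometries. At the saddle point the reacting atoms form a ring of five atoms, and the non-reacting carbonyl group on C5 is s-trans. Unless something else is named, an energy here is an electronic energy at B3LYP-D3(BJ)/def2-SVP in the gas phase and a barrier is counted from the separated molecules.

The shifts come first. Two of the other levels carry the basis set of the geometry's own level in their names, and one carries another. On the shared basis set, in electronic energy in the gas phase, the change from B3LYP-D3(BJ)/def2-SVP to B3LYP/def2-SVP//B3LYP-D3(BJ)/def2-SVP raises the barrier, counted from the separated molecules, by 10.8 kcal/mol. Staying with that basis set, in electronic energy in the gas phase, the change from B3LYP-D3(BJ)/def2-SVP to PBE0-D3(BJ)/def2-SVP//B3LYP-D3(BJ)/def2-SVP moves the barrier, counted from the separated molecules, by 0.4 kcal/mol: the two values count as about the same. For the remaining level, with its other basis set, in electronic energy in the gas phase, the change from B3LYP-D3(BJ)/def2-SVP to M06-2X/6-31G(d)//B3LYP-D3(BJ)/def2-SVP raises the barrier, counted from the separated molecules, by 3.3 kcal/mol.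

Now the barriers themselves, in the same order. The starting figure is a barrier of 13.7 kcal/mol above the separated molecules, in electronic energy at B3LYP-D3(BJ)/def2-SVP in the gas phase. The first single point gives a barrier of 24.5 kcal/mol above the separated molecules, in electronic energy at B3LYP/def2-SVP//B3LYP-D3(BJ)/def2-SVP in the gas phase. Next comes a barrier of 13.3 kcal/mol above the separated molecules, in electronic energy at PBE0-D3(BJ)/def2-SVP//B3LYP-D3(BJ)/def2-SVP in the gas phase. The third single point gives a barrier of 17.0 kcal/mol above the separated molecules, in electronic energy at M06-2X/6-31G(d)//B3LYP-D3(BJ)/def2-SVP in the gas phase.

What of the step as a whole, from the separate molecules to the product? The starting figure here is a -47.6 kcal/mol reaction energy between the separate, relaxed molecules of the two sides, in electronic energy at B3LYP-D3(BJ)/def2-SVP in the gas phase. The first single point gives a -40.7 kcal/mol reaction energy between the separate, relaxed molecules of the two sides, in electronic energy at B3LYP/def2-SVP//B3LYP-D3(BJ)/def2-SVP in the gas phase. Next comes a -56.0 kcal/mol reaction energy between the separate, relaxed molecules of the two sides, in electronic energy at PBE0-D3(BJ)/def2-SVP//B3LYP-D3(BJ)/def2-SVP in the gas phase. The third single point gives a -52.1 kcal/mol reaction energy between the separate, relaxed molecules of the two sides, in electronic energy at M06-2X/6-31G(d)//B3LYP-D3(BJ)/def2-SVP in the gas phase.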